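Which bonds have to be made and broken in `C[C:8]1=[C:9](c2cccnc2)[CH2:1][C:5](=[O:3])[CH2:2]1>>C[C:8]([C:9](c1cccnc1)=[CH2:1])=[CH2:2].[C-:5]#[O+:3]`?

As drawn, from left to right, this step is a cheletropic loss of carbon monoxide from a cyclic ketone to a diene.

Start with the two bonds that break, C1-C5 and C2-C5. These are the two bonds that hold the carbonyl carbon C5 in the ring. Now look for the bonds to be made. No bond forms between two atoms that are unbonded in the reactant, and what is made comes from bonds already there: C1-C9 rises to a double bond, C8-C2 rises to a double bond, and C5-O3 rises to a triple bond. To make room for this, C9-C8, the double bond of the ring, drops to a single bond.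

Now see where those atoms stand in the reactant. It is a ring of five carbons, and going round it you meet C8, C9, C1, C5 and C2, then C8 again. C5 bears the carbonyl oxygen O3 and has C1 and C2 as its ring neighbours. C1 and C2 are methylene carbons with two hydrogens each; C1 links C5 to C9, and C2 links C5 to C8. The two alkene carbons carry different groups. C8 bears a methyl group. C9 bears a pyridine ring, attached through a carbon that is separated from the ring nitrogen by one further carbon.

On the right the ring is gone. What is new is an open chain of four carbons with a double bond at each end, C1 and C2 now being its two methylene ends, and beside it a separate molecule of carbon monoxide, drawn with a negative formal charge on C5 and a positive one on O3.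

B3LYP-D3(BJ)/def2-SVP for energies, geometries and harmonic frequencies alike, an ideal gas at 298.15 K and 1 atm; in this class one molecule passes through the saddle point, and barriers count from the reactant at its lowest located minimum.

Added here are the changes in zero-point energy and thermal enthalpy and the entropy term, which is minus the temperature times the change in entropy.

This reaction's barrier: 56.1 kcal/mol in electronic energy, 53.3 kcal/mol in free energy; the correction is -2.8 kcal/mol.

One molecule keeps its translation and nearly all its rotation: the entropy term alone comes to -0.8 kcal/mol.

Over 383 counted reactions of the class: a median of -3.0 kcal/mol, -3.6 kcal/mol to -2.4 kcal/mol for four in five; here it lies inside that range.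

For a further reaction of the class: its electronic barrier less 3.0 kcal/mol, margin 0.6 kcal/mol: enough in at least four of five counted reactions.

Here: 56.1 kcal/mol less 3.0 kcal/mol leaves 53.1 kcal/mol, against 53.3 kcal/mol computed: 0.2 kcal/mol apart, inside the margin.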